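`O=[N+]([O-])[C:9]1=[C:10](C(F)(F)F)[C@H:8]2[CH2:1][CH2:2][C@@H:6]1[C:11](Cl)=[CH:4]2>>O=[N+]([O-])[c:9]1[cH:6][c:11](Cl)[cH:4][cH:8][c:10]1C(F)(F)F.[CH2:2]=[CH2:1]`

`C[C:11]1=[CH:4][C@H:8]2[CH2:1][CH2:2][C@@H:6]1[C:9]([N+](=O)[O-])=[C:10]2C(F)(F)F>>C[c:11]1[cH:6][c:9]([N+](=O)[O-])[c:10](C(F)(F)F)[cH:8][cH:4]1.[CH2:2]=[CH2:1]`

The pair shown is made of two reactions of a single class: each time, from left to right as drawn, a retro-Diels-Alder loss of an alkene from a bicyclooctadiene to an arene.

The chloro member and the methyl member share one skeleton on the left-hand side: a bicyclooctadiene with bridgeheads C6 and C8, joined by three two-carbon bridges. The bridge of C1 and C2 is saturated. The bridge of C9 and C10 is a double bond, with the nitro group on C9 and the trifluoromethyl group on C10. The bridge of C4 and C11 is the second double bond. On the right-hand side each member has two molecules: ethene, made of C1 and C2, and an arene whose six-membered ring is C4, C6, C8, C9, C10 and C11. Two bonds break, the same in both reactions: C8-C1 and C6-C2. No bond forms between atoms that were unconnected on the left. C2-C1 rises to a double bond. C8-C4, C8-C10, C11-C6 and C6-C9 gain double-bond character as bonds of the arene ring, while C4-C11 and C9-C10, drawn as double bonds on the left, are ring bonds of the arene on the right. The one changed group stands on C11 on both sides: a chlorine atom in the chloro member, a methyl group in the methyl member. C11 is the end of neither broken bond. It sits next to C6, an end of C6-C2, and two bonds from C8, an end of C8-C1. On the right, the group is on the ring carbon between C4 and C6.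

Both reaction energies are defined alike: the difference between the separate, relaxed molecules of the two sides, with the left-hand side subtracted; the same structures, optimised at B3LYP-D3(BJ)/def2-SVP, are used for both kinds of energy, and the harmonic frequencies come from that level; two reaction energies within 1.0 kcal/mol of each other are too close to call; otherwise the more negative one is named as the lower; the reaction energies compared come from the single level B3LYP-D3(BJ)/def2-SVP, for the gas phase; in the free energies the temperature is 298.15 K and each molecule is an ideal gas at 1 atm; two product molecules have more free motion than the one reactant had, and only the free energy counts that gain of entropy.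

In electronic energy, 3.3 kcal/mol is computed as the reaction energy of the chloro member, 2.9 kcal/mol as that of the methyl member: a difference of 0.4 kcal/mol, too close to call.

The chloro member has a reaction energy of -13.0 kcal/mol in free energy, the methyl member one of -14.2 kcal/mol; the methyl member's reaction energy is the lower of the two, by 1.2 kcal/mol.

The difference, the methyl member's reaction energy less the chloro member's, is itself a reaction energy: that of a formal exchange, the methyl member's reaction run forwards and the chloro member's run backwards.

The step from electronic energy to free energy changes the reaction energy of the chloro member by -16.3 kcal/mol and that of the methyl member by -17.1 kcal/mol; the difference between the two changes by 0.8 kcal/mol, from -0.4 kcal/mol to -1.2 kcal/mol.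

The count for this class covers 74 pairs built from 79 reactions: the median sizes are 16.3 kcal/mol for the shift of a reaction energy and 0.2 kcal/mol for the change of a difference; in eight pairs out of ten the change stays at 0.7 kcal/mol or less; 34 pairs can be ranked in electronic energy, and in free energy the ranking is unchanged in 32, reversed in none and lost, as too close, in 2; this pair was itself counted for the class.

If a further pair from the class is to be judged, take the difference as it stands in electronic energy and use that value in free energy: eight pairs out of ten stay within 0.7 kcal/mol; in 32 of the 34 ranked pairs the lower member stays the same; a difference changes by 0.2 kcal/mol in the median, a reaction energy on its own shifts by 16.3 kcal/mol: at least twice as much; whether the harmonic treatment is right in itself, these counts do not say.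

This pair's own difference changes by 0.8 kcal/mol between the two settings, outside the rule's 0.7 kcal/mol; no ranking can be given in electronic energy; in free energy the methyl member is the lower.

How often such an estimate holds was counted on some computed cases of the class; for further cases it may hold less often.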